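How near can a forecast made from structures alone get to the computed barrier and transition state of this reaction?

The forecaster could see the drawn structures, the bonds that change, and the level and medium of the calculation, but no number from that calculation. Here is the reaction as drawn: `[H]/N=[C:8](/C)[NH2:6].C=[CH:4][N:5](C)C>>[H]/N=[C:8](/C)[N:5](C)C.C=[CH:4][NH2:6]`. To put names on the molecules, partner A is `[H]/N=[C:8](/C)[NH2:6]`, which bears N6 and C8, and partner B is `C=[CH:4][N:5](C)C`, which bears C4 and N5. In partner A, N6 is bonded to C8. In partner B, N5 is bonded to C4 and carries two methyl groups. On the product side, N5 is bonded to C8 and N6 to C4. N5-C8 and C4-N6 form, C8-N6 and N5-C4 break, and the reacting atoms make a ring of four atoms at the transition state.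

The forecaster reasoned that nothing about the electronics would make this exchange easy. It thought the attack of N5 on C8 sensible. It expected the attack of N6 on C4 to be hard, because it took C4 to be electron rich (probably a mistake, since an enamine's nitrogen enriches the far carbon of the double bond) and because C4 should offer no low-lying acceptor. It reasoned that conjugation of the nitrogen lone pairs should stiffen both breaking bonds toward stretching. The small ring was expected to force tight angles at all four atoms. The forecaster concluded that the step should rank with thermally forbidden four-center processes, and it guessed a barrier on that footing. The forecaster judged the overall exchange to be close to thermoneutral. It reasoned that the transition state should therefore sit central, with both breaking bonds stretched to a similar degree. It guessed a length for each of those two bonds.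

Now to the calculation, and one convention comes ahead of its energies: what follows is electronic energy at ωB97M-V/def2-TZVP on geometries from B3LYP-D3(BJ)/def2-SVP in the gas phase wherever nothing else is named, with each barrier counted from the complex of the two partners. Let us begin with what it costs to bend each molecule into its shape at the saddle point. The electronic distortion energy of partner A at B3LYP-D3(BJ)/def2-SVP in the gas phase, 19.6 kcal/mol, is smaller than that of partner B, 86.2 kcal/mol. The 19.6 kcal/mol of electronic energy to distort partner A, the 86.2 kcal/mol of electronic energy to distort partner B and the electronic interaction energy of -31.2 kcal/mol between them add up to the barrier of 74.6 kcal/mol in electronic energy above the separated molecules at B3LYP-D3(BJ)/def2-SVP in the gas phase. For the step as a whole, the calculation arrives at an 84.1 kcal/mol barrier in electronic energy above the complex of the two partners at ωB97M-V/def2-TZVP//B3LYP-D3(BJ)/def2-SVP in the gas phase. The blind forecast of 48.0 kcal/mol for the barrier in electronic energy above the complex of the two partners at ωB97M-V/def2-TZVP//B3LYP-D3(BJ)/def2-SVP in the gas phase was 36.1 kcal/mol too low. The two ends of the path are separated by a reaction energy in electronic energy between the minima at the two ends of the path at ωB97M-V/def2-TZVP//B3LYP-D3(BJ)/def2-SVP in the gas phase that comes to 0.6 kcal/mol.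

The geometry comes next. The saddle point has a single imaginary frequency of 294i cm-1. In that mode, N5-C4 makes up 61% of the stretching of the four forming and breaking bonds in the imaginary mode, and N5-C8 makes up 29% of the stretching of the four forming and breaking bonds in the imaginary mode. Take the breaking bond on partner A: the path starts with C8-N6 measuring 1.39 Å at the reactant end of the path and arrives at C8-N6 measuring 1.55 Å at the transition state. The forecast of 1.90 Å for C8-N6 was 0.35 Å too long. On partner B, the path starts with N5-C4 measuring 1.37 Å at the reactant end of the path and arrives at N5-C4 measuring 1.80 Å at the transition state. The forecast of 1.92 Å for N5-C4 was 0.12 Å too long, which counts as a hit. The forming bonds complete the ring: N5-C8 at the transition state, 2.06 Å, is longer than C4-N6, 1.53 Å.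

One definition is needed for what remains: by bond order is meant the Wiberg bond order in the IAO basis, by charge the IAO charge, at B3LYP-D3(BJ)/def2-SVP. Charge moves between the molecules, since partner A has given up 0.32 e of charge at the transition state, and partner B has taken up 0.32 e of charge at the transition state. Now for the progress of each bond. N5-C8 has made 27% of its change in bond order at the transition state, and C4-N6 has made 72% of its change in bond order. C8-N6 has made 31% of its change in bond order, and N5-C4 has made 55% of its change in bond order. The four forming and breaking bonds have made 46% of their change in bond order on average, and the calculation adds a synchronicity of 0.75 at the transition state. The blind forecast that the transition state would be central holds: the saddle point is central.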